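Let us look at which groups sit on the reacting atoms in `CC(=O)/[CH:9]=[N+:8](\C)[CH2-:6].C/[CH:5]=[CH:3]\OC(F)(F)F>>CC(=O)[C@H:9]1[N:8](C)[CH2:6][C@@H:5](C)[C@H:3]1OC(F)(F)F`. C9 carries an acetyl group and is bonded to N8, which bears a methyl group and the formal positive charge. On the other side of N8, C6 is a methylene end with the formal negative charge. On the alkene, C3 carries the trifluoromethoxy group and C5 carries a methyl group.

As drawn, from left to right, this step is a 1,3-dipolar cycloaddition of an azomethine ylide to an alkene.

Two bonds form: C9-C3 and C6-C5. The product is a five-membered ring holding one nitrogen.

How hard should this be? The forecaster reasoned that the alkene was only modestly activated. It also reasoned that both partners were substituted at the reacting carbons. The barrier should then lie above that of a bare ylide with an acrylate and below that of two unactivated partners. The forecaster expected the conjugated acetyl group to stabilise the reactant ylide slightly and lift the barrier a little. For the overall energy, the forecaster argued that turning two pi bonds into two sigma bonds should run downhill. It thought that losing the delocalisation of the ylide into the acetyl group would give some of that back.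

Now we fix our terms. The setting, unless another is named: electronic energy, ωB97M-V/def2-TZVP//B3LYP-D3(BJ)/def2-SVP, the gas phase, with a barrier measured from the separated molecules. This step's numbers are for its endo transition state, which lies above the exo one.

The calculation arrives at a barrier of 6.6 kcal/mol at ωB97M-V/def2-TZVP//B3LYP-D3(BJ)/def2-SVP in the gas phase, in electronic energy, above the separated molecules. The blind forecast of 12.0 kcal/mol for the barrier in electronic energy above the separated molecules at ωB97M-V/def2-TZVP//B3LYP-D3(BJ)/def2-SVP in the gas phase lies 5.4 kcal/mol over the calculated value.

We now walk through the kinds of energy. With zero-point energy included, we come to a barrier of 8.0 kcal/mol at ωB97M-V/def2-TZVP//B3LYP-D3(BJ)/def2-SVP in the gas phase, in electronic energy with zero-point energy, above the separated molecules. Enthalpy comes next, with a barrier of 7.5 kcal/mol at ωB97M-V/def2-TZVP//B3LYP-D3(BJ)/def2-SVP in the gas phase, in enthalpy, above the separated molecules. The first free energy on the board is a barrier of 21.9 kcal/mol at ωB97M-V/def2-TZVP//B3LYP-D3(BJ)/def2-SVP in the gas phase, in free energy (harmonic, 1 atm), above the separated molecules. Treating the low modes after Grimme brings a barrier of 22.4 kcal/mol at ωB97M-V/def2-TZVP//B3LYP-D3(BJ)/def2-SVP in the gas phase, in free energy (low modes after Grimme, 1 atm), above the separated molecules.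

A standard state names the reference at which each species is counted, and for dissolved molecules that reference is the molar concentration scale in place of a gas pressure. On that footing the harmonic treatment stands at a barrier of 20.0 kcal/mol at ωB97M-V/def2-TZVP//B3LYP-D3(BJ)/def2-SVP in the gas phase, in free energy (harmonic, 1 M), above the separated molecules. With the Grimme low modes we arrive at a barrier of 20.5 kcal/mol at ωB97M-V/def2-TZVP//B3LYP-D3(BJ)/def2-SVP in the gas phase, in free energy (low modes after Grimme, 1 M), above the separated molecules.

Next we keep the same geometries and turn to other levels. The barrier in electronic energy above the separated molecules in the gas phase, always with the saddle point and the minima on both sides as optimised at B3LYP-D3(BJ)/def2-SVP, comes to 2.4 kcal/mol at B3LYP-D3(BJ)/def2-SVP, 7.4 kcal/mol at B3LYP-D3(BJ)/def2-TZVP, 5.8 kcal/mol at PBE0-D3(BJ)/def2-TZVP, 6.2 kcal/mol at ωB97X-D/6-311+G(d,p) and 6.6 kcal/mol at ωB97M-V/def2-TZVP. Taking them in turn, set against B3LYP-D3(BJ)/def2-SVP, B3LYP-D3(BJ)/def2-TZVP//B3LYP-D3(BJ)/def2-SVP raises the barrier, counted from the separated molecules, by 5.0 kcal/mol; both barriers are in electronic energy in the gas phase. Likewise, set against B3LYP-D3(BJ)/def2-SVP, PBE0-D3(BJ)/def2-TZVP//B3LYP-D3(BJ)/def2-SVP raises the barrier, counted from the separated molecules, by 3.4 kcal/mol; both barriers are in electronic energy in the gas phase. Set against B3LYP-D3(BJ)/def2-SVP, ωB97X-D/6-311+G(d,p)//B3LYP-D3(BJ)/def2-SVP raises the barrier, counted from the separated molecules, by 3.8 kcal/mol; both barriers are in electronic energy in the gas phase.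

Where does the step lead? The path ends at a reaction energy of -38.2 kcal/mol at B3LYP-D3(BJ)/def2-SVP in the gas phase, in electronic energy, between the minima at the two ends of the path. We also have a reaction energy of -47.0 kcal/mol at ωB97M-V/def2-TZVP//B3LYP-D3(BJ)/def2-SVP in the gas phase, in electronic energy, between the minima at the two ends of the path. The calculation adds a reaction energy of -59.9 kcal/mol at ωB97M-V/def2-TZVP//B3LYP-D3(BJ)/def2-SVP in the gas phase, in electronic energy, between the separate, relaxed molecules of the two sides. The blind forecast of -40.0 kcal/mol for the reaction energy in electronic energy between the separate, relaxed molecules of the two sides at ωB97M-V/def2-TZVP//B3LYP-D3(BJ)/def2-SVP in the gas phase lies 19.9 kcal/mol over the calculated value.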